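The bonds to be made and broken in this step carry their labels in the reaction as drawn: `c1ccc(-[c:4]2[n:7][n:6][n:1](-c3ccncc3)[n:3]2)cc1>>c1ccc([C:4]#[N+:3][N-:1]c2ccncc2)cc1.[N:7]#[N:6]`. As drawn, from left to right, this step is a loss of dinitrogen from a 2,5-disubstituted tetrazole to a nitrile imine.

The reactant, `c1ccc(-[c:4]2[n:7][n:6][n:1](-c3ccncc3)[n:3]2)cc1`, is built around a tetrazole ring, which has five members, one carbon and four nitrogens. Going round that ring from its carbon, the labels run C4, N7, N6, N1, N3, and N3 is bonded back to C4. Two ring bonds break: C4-N7 and N1-N6. These two bonds attach the pair N6 and N7 to the remainder of the ring, C4-N7 on one side of the pair and N1-N6 on the other. The bond between N6 and N7 stays intact, and those two atoms leave as one molecule, the product `[N:7]#[N:6]`, which is dinitrogen, drawn with a triple bond between N6 and N7.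

The other three ring atoms stay connected as an open chain, with N3 bonded to both C4 and N1. That chain is the backbone of the second product, `[C:4](#[N+:3][N-:1]c1ccncc1)c1ccccc1`. There C4 and N3 are drawn with a triple bond, N3 carries a formal positive charge, and N1 carries a formal negative charge. No bond forms between atoms that were unconnected in the reactant: C4-N3 and N6-N7 both exist as ring bonds in the tetrazole, and both are drawn as triple bonds on the product side.

Two of the reacting atoms bear substituents. C4 carries a phenyl group and keeps it through the step. N1 carries a pyridine ring, attached through the ring carbon opposite the pyridine nitrogen, and keeps that as well. N3, N6 and N7 carry no substituent. In the tetrazole, the two substituted atoms are separated by N3 on one side and by the pair N6 and N7 on the other. In the open chain, the phenyl group stands on the carbon end and the pyridine ring on the nitrogen end. Both six-membered rings pass through the step unchanged as drawn.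

A bond's progress is the share made of its change in Wiberg bond order from end to end of the path; the energies, electronic, in the gas phase, at B3LYP-D3(BJ)/def2-SVP, count from the minimum at the reactant end of the path. 36.9 kcal/mol up to the saddle point, +15.7 kcal/mol from end to end of the path. The saddle point in numbers: C4-N7 1.79 Å (bond order 0.52) and N1-N6 2.22 Å (bond order 0.28). There the two breaking bonds have come 69% of their way on the mean; in its class, 74 steps computed alike, the median is 68% and eight of ten lie between 67% and 71%: this step lies inside that span. Cut in two at their median reaction energy, +20.4 kcal/mol, these steps stand so: the less uphill half has its saddle points at a median of 68%, the other half at 69%: within a point of each other: in this class the two halves do not part; this step is of the less uphill half. Its class beside two others computed alike, in the order of their median reaction energies; each gives that median and the median of how far the bonds have come at the saddle points: 149 steps of the kind a 1,3-dipolar cycloaddition of a nitrile imine to an alkyne: -107.9 kcal/mol, 15%; 53 steps of the kind a [2+2] cycloaddition of a ketene with an alkene to a cyclobutanone: -28.4 kcal/mol, 41%; this step's own class, 74 steps: +20.4 kcal/mol, 68%. Eight of ten or more of the steps of this step's class keep within 3 points of its median; allow for as much on a next step of the class.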